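Let us put the same two molecules at the head of the board for both drawings: `C[C:2]#[N+:4][S-:1]` and `C[N:3]=[CH2:7]`. In the dipole, C2 carries the methyl group, N4 stands in the middle with the formal positive charge, and S1 is the other end, with the formal negative charge. In the partner, N3 carries a methyl group and is double-bonded to C7, a methylene end. Each end of the dipole has to find one end of the partner, and there are two ways of pairing them. The starting structures are the same; the fork lies in that pairing.

One drawing sends the partner's carbon to the dipole's sulfur: `C[C:2]#[N+:4][S-:1].C[N:3]=[CH2:7]>>C[C:2]1=[N:4][S:1][CH2:7][N:3]1C`. This is the carbon to dipole sulfur path. There S1-C7 forms, C2-N3 forms as well, and the product is `CC1=NSCN1C`.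

The other drawing sends the partner's carbon to the dipole's carbon: `C[C:2]#[N+:4][S-:1].C[N:3]=[CH2:7]>>C[C:2]1=[N:4][S:1][N:3](C)[CH2:7]1`. The carbon to dipole carbon path: this way round is one of two ways in which these two partners could add; calculation alone does not settle which way such partners take in an experiment. There C2-C7 forms, S1-N3 forms as well, and the product is `CC1=NSN(C)C1`.

Each product holds a five-membered ring, and both rings hold the same five atoms in a different sequence. Walk round the ring of the first product and sulfur has a carbon and a nitrogen as neighbours; in the second product sulfur has two nitrogens as neighbours. The two drawings also share something. N3-C7 drops to a single bond in each. C2-N4 is drawn triple at the start and double in both products.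

That leaves three questions for the board. How far have the new bonds come at each transition state? How high is each barrier? And how does the charge lie on the four reacting end atoms at each transition state?

We start with the bonds, and one convention goes with them: the charges are IAO charges and the bond orders are of Wiberg's kind, in the IAO basis, at B3LYP-D3(BJ)/def2-SVP. Along the reaction coordinate, the transition state is early in both paths. We take the carbon to dipole sulfur path now. C2-N3 has made 24% of its change in bond order at the transition state of the carbon to dipole sulfur path, and S1-C7 has made 22% of its change in bond order. Set side by side, at the transition state of the carbon to dipole sulfur path, C2-N3 and S1-C7 are about equally far along. Now the carbon to dipole carbon path, with its other pairing of the ends. C2-C7 has made 38% of its change in bond order at the transition state of the carbon to dipole carbon path, and S1-N3 has made 29% of its change in bond order.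

Now the heights of the two saddle points. Unless something else is named, an energy here is an electronic energy at ωB97M-V/def2-TZVP on geometries from B3LYP-D3(BJ)/def2-SVP in the gas phase, and a barrier is counted from the separated molecules. Setting the two paths next to one another, from the carbon to dipole sulfur path to the carbon to dipole carbon path the barrier in electronic energy above the separated molecules at ωB97M-V/def2-TZVP//B3LYP-D3(BJ)/def2-SVP in the gas phase goes up by 13.6 kcal/mol, from 3.4 kcal/mol to 17.0 kcal/mol. On these barriers, the carbon to dipole sulfur path is favoured over the carbon to dipole carbon path, of the paths computed. A second pair of barriers stands beside these: the barrier in electronic energy above the separated molecules at B3LYP-D3(BJ)/def2-SVP in the gas phase on the carbon to dipole sulfur path, -0.3 kcal/mol, is lower than that on the carbon to dipole carbon path, 11.2 kcal/mol. Each ring has its reaction energy as well, and the calculation sets the two next to one another: the reaction energy in electronic energy between the separate, relaxed molecules of the two sides at ωB97M-V/def2-TZVP//B3LYP-D3(BJ)/def2-SVP in the gas phase on the carbon to dipole carbon path, -38.0 kcal/mol, is higher than that on the carbon to dipole sulfur path, -48.3 kcal/mol.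

What do the charges look like at the two saddle points? We begin at the sulfur end of the dipole, where the charge on S1 at the transition state of the carbon to dipole carbon path, 0.09 e, is more positive than that at the transition state of the carbon to dipole sulfur path, -0.11 e. The partner's two atoms come next, and the calculation has N3 with a charge of -0.25 e at the transition state of the carbon to dipole sulfur path and C7 with a charge of -0.11 e. The rival saddle point shows N3 with a charge of -0.27 e at the transition state of the carbon to dipole carbon path and C7 with a charge of -0.16 e. That leaves the carbon end of the dipole, where the charge on C2 at the transition state of the carbon to dipole carbon path, 0.11 e, is more negative than that at the transition state of the carbon to dipole sulfur path, 0.18 e.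

Does the charge on C2 at the transition state go along with the barrier here?

In this pair the lower barrier in electronic energy above the separated molecules at ωB97M-V/def2-TZVP//B3LYP-D3(BJ)/def2-SVP in the gas phase goes with the more positive charge on C2 at the transition state.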